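Which bonds have to be made and broken on the way across `C[N+:7](=[CH2:2])[C-:9](C#N)[C:3](C1CCCC1)=[O:1]>>C[N:7]1[CH2:2][O:1][C:3](C2CCCC2)=[C:9]1C#N`? The step drawn here, read from left to right, is a ring closure of an acyl azomethine ylide to a 4-oxazoline. Take the new bond: C2-O1 forms, and no bond breaks outright. What happens to the bonds next to it? N7-C2 drops to a single bond, C3-O1 drops to a single bond, and C9-C3 rises to a double bond. Now look at what sits at the reacting atoms. N7 carries a methyl group and a formal positive charge, and C2 is the methylene end doubly bound to it. C9, joined to N7, carries a formal negative charge and a cyano group. C3 is the carbonyl carbon that bears O1 and a cyclopentyl group. And what do you find in the product? You find a five-membered ring, drawn in the order N7, C2, O1, C3, C9, and you can write no formal charge on any of its atoms. Here C2 is a methylene between N7 and O1. Every barrier here is an electronic energy at B3LYP-D3(BJ)/def2-SVP; no structure was relaxed in a solvent model: each such model acts on the gas-phase geometries as they are; every barrier is taken from the reactant at its lowest located minimum. For this step a barrier of 11.5 kcal/mol in a conductor-like polarizable continuum model of acetonitrile stands beside one of 11.0 kcal/mol in the SMD (solvation model based on density) continuum model of acetonitrile; that makes a shift of -0.5 kcal/mol. Looking at all 43 counted steps of this class, the same change of model shifts the barrier by -0.5 kcal/mol in the median, and by -0.7 kcal/mol to -0.4 kcal/mol in eight of ten; this step belongs to those counted and lies within that span. Turning to a further step of this class, the barrier in the SMD model of acetonitrile is estimated as the one in the conductor-like model of acetonitrile less 0.5 kcal/mol; the margin on that is 0.2 kcal/mol, the farthest that the span runs from its median; the margin tells how well the one model's barrier can stand in for the other's, nothing on either model's accuracy. Put to this step, the rule gives 11.5 kcal/mol less 0.5 kcal/mol, or 11.0 kcal/mol: to the tenth the barrier computed in the SMD model of acetonitrile; the barrier in the conductor-like model of acetonitrile, left as it is, lies 0.5 kcal/mol from the value computed in the SMD model of acetonitrile.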